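I start from the drawing: `CC(C)[C:9]1=[CH:5][CH2:6][S:3](=O)(=O)[C@H:2]1C>>CC(C)/[C:9]([CH:5]=[CH2:6])=[CH:2]\C.O=[S:3]=O`. The step drawn here, read from left to right, is a cheletropic loss of sulfur dioxide from a 3-sulfolene to a diene. The forecaster thought of a single event at the sight of it. It reasoned that both carbon-sulfur bonds should cleave in that event.

Before going on with that, I read the ring myself. It has five atoms: S3, C2, C9, C5 and C6. S3 carries two oxygens. C6 is joined to S3 and C5, and it is a methylene end. C2 is joined to S3 and C9, and it carries a methyl group. C9 carries the isopropyl group and is double-bonded to C5. Each end of the future diene therefore holds one bond to sulfur. I count two bonds that break: C6-S3 and C2-S3. What leaves is S3 with its two oxygens. C5-C9 drops to a single bond. C6-C5 rises to a double bond, and C9-C2 rises to a double bond too. The four carbons C2, C9, C5 and C6 stay behind as the diene. That settles the drawing, and I move on.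

Now the forecast. The forecaster reasoned that this step should need heating. The forecaster judged the height of the barrier from that need for heat. Next came the two bonds to sulfur. The forecaster argued that the secondary carbon C2 should stabilize radical or carbanion-like character better than C6, though it was mistaken about the carbanion, which an extra alkyl group usually destabilizes. It expected C2-S3 to be the longer of the two bonds at the saddle point. C6-S3 was expected to be stretched too, though to a shorter length. The forecaster pictured a framework already close to the diene, with the bonds to sulfur not yet gone. It concluded that the transition state should be central.

I leave the forecast here and open the calculation, one bond at a time. Take the methylene side. The calculation has C6-S3 measuring 1.83 Å at the reactant end of the path, and then C6-S3 measuring 2.42 Å at the transition state. The forecast of 2.25 Å for C6-S3 came out 0.17 Å too short.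

Next comes the methyl side. The optimised structures have C2-S3 measuring 1.85 Å at the reactant end of the path, and then C2-S3 measuring 2.18 Å at the transition state. The forecast of 2.45 Å for C2-S3 came out 0.27 Å too long. Side by side, C6-S3 at the transition state, 2.42 Å, is longer than C2-S3, 2.18 Å.

I ask what motion carries the system across the top. The structure there shows a single imaginary frequency of 285i cm-1. C6-S3 makes up 59% of the stretching of the two breaking bonds in the imaginary mode, and C2-S3 makes up 41% of the stretching of the two breaking bonds in the imaginary mode. Along the path the bonds change in one stage.

I want the bonding next, since lengths give only part of it. By bond order is meant the Wiberg bond order in the IAO basis, by charge the IAO charge, at B3LYP-D3(BJ)/def2-SVP. The two bonds to sulfur stand at a bond order of 0.30 for C6-S3 at the transition state and a bond order of 0.41 for C2-S3. Along the carbon chain I find a bond order of 1.43 for C6-C5, a bond order of 1.28 for C9-C2 and a bond order of 1.46 for C5-C9. Sulfur itself carries 1.90 e on S3 at the reactant end of the path, and then 1.51 e on S3 at the transition state.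

How far have the bonds come? C6-S3 has covered 61% of the way to its product bond order. C2-S3 has covered 47% of the way to its product bond order. The two breaking bonds have made 54% of their change in bond order on average, and the structure has a synchronicity of 0.87 at the transition state. The blind forecast that the transition state would be central holds: the transition state is central.

One question remains: the price of the step. I need the convention for it. Unless something else is named, an energy here is an electronic energy at PBE0-D3(BJ)/def2-SVP on geometries from B3LYP-D3(BJ)/def2-SVP in the gas phase, and a barrier is counted from the minimum at the reactant end of the path. For the balance of the step, the calculation finds a reaction energy of 13.2 kcal/mol in electronic energy between the minima at the two ends of the path at PBE0-D3(BJ)/def2-SVP//B3LYP-D3(BJ)/def2-SVP in the gas phase. For the height itself, the computed path has a barrier in electronic energy above the minimum at the reactant end of the path at PBE0-D3(BJ)/def2-SVP//B3LYP-D3(BJ)/def2-SVP in the gas phase that comes to 25.8 kcal/mol. The blind forecast of 32.0 kcal/mol for the barrier in electronic energy above the minimum at the reactant end of the path at PBE0-D3(BJ)/def2-SVP//B3LYP-D3(BJ)/def2-SVP in the gas phase came out 6.2 kcal/mol too high.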